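`CN(C)C(=O)[C:6]1=[CH:8][C@H:5]2[CH2:7][CH2:3][C@@H:4]1[C:9](C#N)=[C:10]2C#N`

The bonds to be broken are C5-C7 and C4-C3, and every bond in the products joins atoms already bonded in the reactant: `CN(C)C(=O)[C:6]1=[CH:8][C@H:5]2[CH2:7][CH2:3][C@@H:4]1[C:9](C#N)=[C:10]2C#N>>CN(C)C(=O)[c:6]1[cH:8][cH:5][c:10](C#N)[c:9](C#N)[cH:4]1.[CH2:7]=[CH2:3]`. The step drawn here, read from left to right, is a retro-Diels-Alder loss of an alkene from a bicyclooctadiene to an arene.

What is the reactant? It is a bicycle with two bridgehead carbons, C4 and C5, joined by three bridges of two carbons each. The bridge of C6 and C8 holds the double bond C8-C6, the bridge of C9 and C10 holds the double bond C9-C10, and the bridge of C3 and C7 consists of two methylene carbons.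

What sits at the reacting atoms? C4 and C5 each carry one hydrogen, and C7 and C3 each carry two. C4 is bonded to C6, which bears the dimethylamide group, and to C9, which bears a cyano group. C5 is bonded to C8, which bears a hydrogen, and to C10, which bears the second cyano group.

What do C3 and C7 become? C3-C7 rises to a double bond, and these two carbons make up ethene.

What do the other six carbons become? C4, C6, C8, C5, C10 and C9 make up the six-membered ring of the arene, with the two cyano groups on neighbouring carbons. C5-C8, C5-C10, C6-C4 and C4-C9 gain double-bond character. C8-C6 and C9-C10, drawn double in the reactant, are ring bonds of the arene in the product.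

Every barrier here is an electronic energy at B3LYP-D3(BJ)/def2-SVP; barriers are heights above the reactant at its lowest located minimum; every structure stays as optimised in the gas phase; a solvent model changes the energy alone. This step's barrier stands at 29.7 kcal/mol in the gas phase and at 29.4 kcal/mol in a conductor-like polarizable continuum model of toluene; that makes a shift of -0.3 kcal/mol. Among the steps counted for the class, 158 in all, a median shift of -0.4 kcal/mol is found, and a span of -0.6 kcal/mol to -0.1 kcal/mol for eight of ten; this step belongs to those counted and lies within that span. When a further step of the class is taken up, the barrier in the conductor-like model of toluene is estimated as the one in the gas phase less 0.4 kcal/mol; the margin that goes with the estimate is 0.3 kcal/mol, the farthest that the span runs from its median; the margin tells how well the one medium's barrier can stand in for the other's, nothing on the continuum model's accuracy; more than half of the median shift is margin here (0.3 kcal/mol of 0.4 kcal/mol): the direction carries to a further step, the size much less so. Worked through for this step, 29.7 kcal/mol less 0.4 kcal/mol equals 29.3 kcal/mol; the barrier computed in the conductor-like model of toluene is 29.4 kcal/mol; the two lie 0.1 kcal/mol apart, inside the margin; the barrier in the gas phase, left as it is, lies 0.3 kcal/mol from the value computed in the conductor-like model of toluene.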